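Written with labels on the reacting atoms, the reaction `[BH3-:4][NH3+:8].COC/[CH:3]=[N:1]/c1ccccc1>>[BH2:4][NH2:8].COC[CH2:3][NH:1]c1ccccc1` calls for two bonds to be made, H8-N1 and H4-C3, and two to be broken, H8-N8 and B4-H4. The step drawn here, read from left to right, is a transfer of two hydrogens from an amine borane to an imine.

The amine borane, `[BH3-:4][NH3+:8]`, consists of a boron atom, B4, joined to a nitrogen atom, N8, and is drawn with a formal negative charge on B4 and a formal positive charge on N8. B4 carries three hydrogens, and H4 is the one that moves. N8 also carries three hydrogens, and H8 is the one that moves. The two remaining hydrogens on each of these atoms stay in place and reappear in `[BH2:4][NH2:8]`, where neither B4 nor N8 bears a formal charge. B4 and N8 remain joined to each other.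

The imine, `COC/[CH:3]=[N:1]/c1ccccc1`, has its double bond between C3 and N1. N1 bears a phenyl group and has no hydrogen as drawn. C3 bears one hydrogen and a methoxymethyl group, so a methylene carbon stands next to C3, the ether oxygen stands one atom further out, and a methyl group closes the chain.

The two hydrogens that move start on neighbouring atoms, B4 and N8, and they end on neighbouring atoms, C3 and N1. H8 starts on one nitrogen and ends on another, whereas H4 starts on boron and ends on carbon. As H8-N1 and H4-C3 form, C3-N1 drops to a single bond. The product `COC[CH2:3][NH:1]c1ccccc1` is a secondary amine: N1 now bears the phenyl group, the former H8 and C3, while C3 bears the former H4, its original hydrogen and the methylene carbon of the chain. The phenyl group and the ether linkage keep all their bonds, and none of those bonds stands among the ones that change.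

The two end structures name the bonds that differ between them, but they leave open how far each bond has come at any one point between those ends. For this step, the path was followed from the saddle point down to both ends, with the imine and the amine borane on one side and the two products on the other.

Energies are electronic, at B3LYP-D3(BJ)/def2-SVP in the gas phase, counted from the complex of the two partners; how far a bond has come means the share made of its change in Wiberg bond order between the path's two ends. 14.9 kcal/mol up to the saddle point, -24.8 kcal/mol from end to end of the path. At the saddle point H8-N1 measures 1.42 Å (bond order 0.34), H4-C3 measures 1.45 Å (bond order 0.39), H8-N8 measures 1.19 Å (bond order 0.56) and B4-H4 measures 1.37 Å (bond order 0.54). The 36 steps of its class, computed alike, have a median of 38% for how far the four forming and breaking bonds have come at the saddle point, and eight of ten lie between 36% and 41%; here it is 36% on the mean: this step lies at the lower edge of that span, within a point of its end. Up to a reaction energy of -19.1 kcal/mol, their median, these steps make up the more downhill half, with saddle points at a median of 38%; the other half at 38%: within a point of each other: in this class the two halves do not part; this step is of the more downhill half. Three classes, computed alike and ordered by their median reaction energies, each with that median and, behind it, the median of how far the bonds have come at its saddle points: 67 steps of the kind an allylboration of an aldehyde: -36.4 kcal/mol, 38%; this step's own class, 36 steps: -19.1 kcal/mol, 38%; 284 steps of the kind a four-electron ring opening of a 1-azetine: -6.2 kcal/mol, 46%. Eight of ten or more of the steps of this step's class keep within 3 points of its median; allow for as much on a next step of the class.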